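`c1(C(C)(C)C)ccc(C(N(c2c(C(=O)OC)cnc(Cl)[c:9]2)C[CH:8]=[CH2:3])=O)cc1`

How high a barrier stands between the radical carbon C9 and the alkene carbon C3 of its own allyl group?

I begin with the drawing: `c1(C(C)(C)C)ccc(C(N(c2c(C(=O)OC)cnc(Cl)[c:9]2)C[CH:8]=[CH2:3])=O)cc1>>c1cc(ccc1C(C)(C)C)C(=O)N1c2[c:9](c(ncc2C(OC)=O)Cl)[CH2:3][CH:8]C1`

The change drawn is a closure of a six-membered ring by an aryl radical at an allyl group.

I read the left side. C9 is a pyridine ring carbon with no hydrogen, and it carries the unpaired electron. One neighbour of C9 holds the chlorine. The other neighbour holds the nitrogen. That nitrogen carries the allyl group and a benzoyl group with a tert-butyl substituent. In the allyl group, C8 is the inner alkene carbon and C3 is the terminal methylene.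

Now I read the right side. C3-C9 forms, and no bond breaks. C3-C8 becomes a single bond. The unpaired electron now sits on C8. Going round the new ring, I pass C9, the nitrogen-bearing ring carbon, the nitrogen, the methylene next to it, C8 and C3. The chlorine and the ester group stay where they are.

I have two geometric questions. How far apart are the two joining carbons at the saddle point? How much has the alkene bond stretched there?

I take the new bond: the computation returns C3-C9 of length 2.37 Å at the transition state. Beside it stands a C3-C8 distance of 1.34 Å at the saddle, and I compare that with C3-C8 measuring 1.32 Å in the path's first minimum. The finished ring carries C3-C9 measuring 1.51 Å at the product end and a C3-C8 distance of 1.49 Å at the path's product end.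

Now for the energies: the scale is gas-phase electronic energy, from the minimum on the reactant side. Behind both energies and geometries stands the neural network potential OrbMol v2.

How high is the climb? I get a barrier of 2.3 kcal/mol. A single starting conformer lies behind the barrier.

Where does the step come out? The ring closure gives a -42.0 kcal/mol reaction energy, from start to end of the path. The potential was fitted to ωB97M-V with def2-TZVPD.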